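What is the barrier of the step `COCc1ccc(/[N:8]=[C:4](\C)[N:2]=[N+:5]=[N-:6])cc1>>COCc1ccc(-[n:8]2[c:4](C)[n:2][n:5][n:6]2)cc1`, and does one saddle point carry one number or several?

The bond to be made is N8-N6, the one bond drawn as new. Nothing is drawn as broken outright. Three bonds change order instead, with the new ring in its Kekulé form: C4-N2 gains double-bond character, while N8-C4 and N2-N5 give up bond order. The reactant is an open chain: N8 bears the aromatic ring with its methoxymethyl group, C4 bears the methyl group, and the azide chain runs from N2 through N5 to N6. The terminal nitrogen N6 has to reach N8. The product holds a five-membered ring of one carbon and four nitrogens.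

The step drawn here, read from left to right, is an azide-tetrazole ring closure.

Three questions arise from these structures. How high is the saddle point of this closure, and from which zero is it counted? How far does that number move when the level of theory changes on fixed geometries? And where does the path end?

Throughout, barriers are counted from the minimum at the reactant end of the path; unless something else is named they are given in electronic energy, in the gas phase, at ωB97M-V/def2-TZVP//B3LYP-D3(BJ)/def2-SVP. On that footing the calculation gives a barrier of 14.8 kcal/mol in electronic energy above the minimum at the reactant end of the path at ωB97M-V/def2-TZVP//B3LYP-D3(BJ)/def2-SVP in the gas phase.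

The level of theory is the next thing to vary. The barrier in electronic energy above the minimum at the reactant end of the path in the gas phase, always with the saddle point and the minima on both sides as optimised at B3LYP-D3(BJ)/def2-SVP, comes to 14.0 kcal/mol at B3LYP-D3(BJ)/def2-SVP, 14.6 kcal/mol at PBE0-D3(BJ)/def2-SVP, 15.1 kcal/mol at ωB97X-D/6-311+G(d,p) and 14.8 kcal/mol at ωB97M-V/def2-TZVP. All of these numbers belong to one saddle point. Taken one at a time, set against B3LYP-D3(BJ)/def2-SVP, PBE0-D3(BJ)/def2-SVP//B3LYP-D3(BJ)/def2-SVP moves the barrier, counted from the minimum at the reactant end of the path, by 0.6 kcal/mol, which counts as about the same, both in electronic energy in the gas phase. In the second comparison, set against B3LYP-D3(BJ)/def2-SVP, ωB97X-D/6-311+G(d,p)//B3LYP-D3(BJ)/def2-SVP raises the barrier, counted from the minimum at the reactant end of the path, by 1.1 kcal/mol, both in electronic energy in the gas phase.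

That leaves the end of the path, the closed ring `COCc1ccc(-n2nnnc2C)cc1`. The closure carries a reaction energy of -12.1 kcal/mol in electronic energy between the minima at the two ends of the path at B3LYP-D3(BJ)/def2-SVP in the gas phase. The path ends with a reaction energy of -18.4 kcal/mol in electronic energy between the minima at the two ends of the path at ωB97M-V/def2-TZVP//B3LYP-D3(BJ)/def2-SVP in the gas phase.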